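Faced with `C[CH:8]=[CH2:7].C[C:2](=O)[O:3]O>>C[C:2](=O)[CH2:7][CH:8](C)[O:3]O`, the forecaster thought of a four-centre addition of a single bond across a double bond. Partner A is `C[C:2](=O)[O:3]O`, which bears C2 and O3, and partner B is `[CH2:7]=[CH:8]C`, which bears C7 and C8. What exactly do the structures show? In partner A, C2 is the carbonyl carbon, which also carries a methyl group, and O3 is the peroxide oxygen bonded to C2. In partner B, C7 is the methylene end of the double bond and C8 is the inner carbon, which carries the methyl group. The drawn product says what must change: C2-O3 breaks, C2-C7 forms, O3-C8 forms, and C8-C7 drops to a single bond. The carbonyl stays on C2, and the outer hydroxyl oxygen stays on O3. At the transition state the reacting atoms C2, C7, C8 and O3 form a ring of four atoms.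

What should such a ring cost? The forecaster reasoned that the orbitals could not overlap in phase all the way round. It judged that the transition state would therefore get little help from concerted bonding. The forecaster argued that the bond to be broken would be a strong one, with partial double-bond character. It reasoned that breaking this bond would give up an ester-like stabilisation that the product should not recover. The forecaster concluded that both costs would push the barrier up. After so hard a climb and so reluctant a cleavage, a product-like transition state would be expected, late on the path. The forecaster pictured C2-O3 as stretched at that point. It pictured O3-C8 as already substantially formed, at a similar distance.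

What has to be known first is the height of the climb, and any height needs a convention. Barriers are counted from the complex of the two partners; unless something else is named they are given in electronic energy, in the gas phase, at ωB97M-V/def2-TZVP//B3LYP-D3(BJ)/def2-SVP. In the calculation, the barrier in electronic energy above the complex of the two partners in the gas phase, always with the saddle point and the minima on both sides as optimised at B3LYP-D3(BJ)/def2-SVP, comes to 49.9 kcal/mol at B3LYP-D3(BJ)/def2-SVP, 54.8 kcal/mol at M06-2X/def2-TZVP and 53.1 kcal/mol at ωB97M-V/def2-TZVP. The blind forecast of 62.0 kcal/mol for the barrier in electronic energy above the complex of the two partners at ωB97M-V/def2-TZVP//B3LYP-D3(BJ)/def2-SVP in the gas phase was 8.9 kcal/mol too high.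

How many stages does the path have? The path runs in one stage. And how do its two ends compare? The calculation arrives at a reaction energy in electronic energy between the minima at the two ends of the path at ωB97M-V/def2-TZVP//B3LYP-D3(BJ)/def2-SVP in the gas phase that comes to -6.4 kcal/mol.

Which partner pays for reaching the saddle point? Each one has to be asked separately. The electronic distortion energy of partner B at B3LYP-D3(BJ)/def2-SVP in the gas phase, 9.9 kcal/mol, is smaller than that of partner A, 35.5 kcal/mol. Set against these costs stands an electronic interaction energy of -1.5 kcal/mol between the two distorted partners at the transition state at B3LYP-D3(BJ)/def2-SVP in the gas phase.

Can anything be said about the direction in which electrons move? The frontier orbitals are one place to look. Two of them deserve attention here: the HOMO of partner B at -7.0 eV at B3LYP-D3(BJ)/def2-SVP and the LUMO of partner A at -0.4 eV at B3LYP-D3(BJ)/def2-SVP. The gap from the HOMO of partner A to the LUMO of partner B at B3LYP-D3(BJ)/def2-SVP, 8.2 eV, is larger than the gap from the HOMO of partner B to the LUMO of partner A at B3LYP-D3(BJ)/def2-SVP, 6.6 eV. The charges at the saddle point still have to be asked for. Here the charges are IAO charges and the bond orders are of Wiberg's kind, in the IAO basis, at B3LYP-D3(BJ)/def2-SVP. Partner A has taken up 0.27 e of charge at the transition state, and partner B has given up 0.27 e of charge at the transition state. Where on partner B does this show? The path opens with C8 with a charge of -0.11 e at the reactant end of the path, and the saddle point has C8 with a charge of 0.10 e at the transition state. On partner A, the path opens with O3 with a charge of -0.16 e at the reactant end of the path, and the saddle point has O3 with a charge of -0.27 e at the transition state.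

Now the lengths, one bond at a time, starting with the bond that breaks. The path opens with C2-O3 measuring 1.35 Å at the reactant end of the path, and the optimised saddle point has C2-O3 measuring 1.63 Å at the transition state. The forecast of 1.95 Å for C2-O3 was 0.32 Å too long.

Next comes the new bond to oxygen. The path ends with O3-C8 measuring 1.41 Å at the product end of the path, and the saddle point has O3-C8 measuring 2.06 Å at the transition state. The forecast of 2.05 Å for O3-C8 was 0.01 Å too short, which counts as a hit.

The new carbon-carbon bond remains. The path ends with C2-C7 measuring 1.52 Å at the product end of the path, and the saddle point has C2-C7 measuring 1.87 Å at the transition state.

Lengths of different kinds of bond are hard to compare directly, so what do the bond orders say? The bond order of C2-C7 at the transition state, 0.53, is larger than that of O3-C8, 0.27. At the transition state, C2-C7 is further along than O3-C8. For the bond that breaks, the saddle point has a C2-O3 bond order of 0.63 at the transition state. The old double bond of partner B shows a C8-C7 bond order of 1.31. Each bond can also be set against its own two ends. C2-C7 stands at 53% of its change in bond order, and O3-C8 stands at 28% of its change in bond order. C2-O3 stands at 42% of its change in bond order. The three forming and breaking bonds have made 41% of their change in bond order on average.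

Where on the path, then, does the saddle point lie? The blind forecast that the transition state would be late does not hold: this is a central transition state.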